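The ring to keep in view is the one the reacting atoms form at the saddle point of `C[Si](C)(C)C[N:6]=[N+:1]=[N-:3].O=C[CH:5]=[CH2:2]>>C[Si](C)(C)C[N:6]1[N:1]=[N:3][CH2:2][C@@H:5]1C=O`: five atoms, N6, N1, N3, C2 and C5. As drawn, from left to right, this step is a 1,3-dipolar cycloaddition of an azide to an alkene.

In the azide `C[Si](C)(C)C[N:6]=[N+:1]=[N-:3]` the chain runs N6, N1, N3, with the formal plus on N1 and the formal minus on N3, and N6 carries the methylene group bearing the silicon. In the alkene `[CH2:2]=[CH:5]C=O`, C5 carries the carbonyl group and C2 is the methylene end of the double bond. Two bonds form, N6-C5 and N3-C2, and the drawn product `C[Si](C)(C)C[N:6]1[N:1]=[N:3][CH2:2][C@@H:5]1C=O` has a five-membered ring. C5-C2 drops to a single bond, and so does N6-N1. The saddle point is s-trans: the carbonyl group on C5 has its oxygen on the side of its bond to C5 away from the double bond C5-C2.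

The saddle point and the minima on both sides were optimised at B3LYP-D3(BJ)/def2-SVP. Every other level in these notes is a single point on those geometries. How far does the barrier of this one saddle point differ from level to level? Which way does each shift go? And what is the reaction energy at each of these levels?

Ground rule for everything below: the level is B3LYP-D3(BJ)/def2-SVP in the gas phase, the energies are given in electronic energy and a barrier is counted from the separated molecules, unless something else is named.

Begin with the level that shares the basis set: going from B3LYP-D3(BJ)/def2-SVP to B3LYP/def2-SVP//B3LYP-D3(BJ)/def2-SVP, in electronic energy in the gas phase, raises the barrier, counted from the separated molecules, by 8.4 kcal/mol. Next, a different basis set: going from B3LYP-D3(BJ)/def2-SVP to B3LYP/6-31G(d)//B3LYP-D3(BJ)/def2-SVP, in electronic energy in the gas phase, raises the barrier, counted from the separated molecules, by 7.4 kcal/mol (this shift includes the effect of dropping the dispersion correction). Then a different functional on that basis set: going from B3LYP-D3(BJ)/def2-SVP to M06-2X/6-31G(d)//B3LYP-D3(BJ)/def2-SVP, in electronic energy in the gas phase, raises the barrier, counted from the separated molecules, by 3.5 kcal/mol. Two levels remain, each with a functional and a basis set of its own. For the one, going from B3LYP-D3(BJ)/def2-SVP to ωB97X-D/6-311+G(d,p)//B3LYP-D3(BJ)/def2-SVP, in electronic energy in the gas phase, raises the barrier, counted from the separated molecules, by 6.3 kcal/mol. For the other, going from B3LYP-D3(BJ)/def2-SVP to ωB97M-V/def2-TZVP//B3LYP-D3(BJ)/def2-SVP, in electronic energy in the gas phase, raises the barrier, counted from the separated molecules, by 7.0 kcal/mol.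

Now the barriers themselves, in the same order. The step starts from a barrier of 9.1 kcal/mol in electronic energy above the separated molecules at B3LYP-D3(BJ)/def2-SVP in the gas phase. Next comes a barrier of 17.5 kcal/mol in electronic energy above the separated molecules at B3LYP/def2-SVP//B3LYP-D3(BJ)/def2-SVP in the gas phase. Then there is a barrier of 16.5 kcal/mol in electronic energy above the separated molecules at B3LYP/6-31G(d)//B3LYP-D3(BJ)/def2-SVP in the gas phase. After that stands a barrier of 12.6 kcal/mol in electronic energy above the separated molecules at M06-2X/6-31G(d)//B3LYP-D3(BJ)/def2-SVP in the gas phase. The calculation also has a barrier of 15.4 kcal/mol in electronic energy above the separated molecules at ωB97X-D/6-311+G(d,p)//B3LYP-D3(BJ)/def2-SVP in the gas phase. The last entry in my notes is a barrier of 16.1 kcal/mol in electronic energy above the separated molecules at ωB97M-V/def2-TZVP//B3LYP-D3(BJ)/def2-SVP in the gas phase.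

Now the reaction energies, level by level. The step has a -26.6 kcal/mol reaction energy in electronic energy between the separate, relaxed molecules of the two sides at B3LYP-D3(BJ)/def2-SVP in the gas phase. Next comes a -20.5 kcal/mol reaction energy in electronic energy between the separate, relaxed molecules of the two sides at B3LYP/def2-SVP//B3LYP-D3(BJ)/def2-SVP in the gas phase. Then there is a -21.9 kcal/mol reaction energy in electronic energy between the separate, relaxed molecules of the two sides at B3LYP/6-31G(d)//B3LYP-D3(BJ)/def2-SVP in the gas phase. After that stands a -34.1 kcal/mol reaction energy in electronic energy between the separate, relaxed molecules of the two sides at M06-2X/6-31G(d)//B3LYP-D3(BJ)/def2-SVP in the gas phase. The calculation also has a -30.4 kcal/mol reaction energy in electronic energy between the separate, relaxed molecules of the two sides at ωB97X-D/6-311+G(d,p)//B3LYP-D3(BJ)/def2-SVP in the gas phase. The last entry in my notes is a -30.3 kcal/mol reaction energy in electronic energy between the separate, relaxed molecules of the two sides at ωB97M-V/def2-TZVP//B3LYP-D3(BJ)/def2-SVP in the gas phase.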